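Start with the bonds you have to make and break in `CO[C:4](=[CH2:2])[N-:7][N+:3]#[C:9]c1ccc(F)cc1>>CO[C:4]1=[N:7][N:3]=[C:9](c2ccc(F)cc2)[CH2:2]1`. C9-C2 forms, and it is the one new bond in the drawing; no bond breaks. In the drawing C4-C2 drops to a single bond, N7-C4 rises to a double bond, and C9-N3 goes from a triple bond to a double bond. N7-N3 is drawn as a single bond on both sides.

Now read the reactant along its chain, atom by atom. C2 is a methylene end, tied by its double bond to C4. C4 carries the methoxy group and is joined to N7. N7 bears a negative formal charge and N3 a positive one. N3 is triply bonded to C9, and C9 carries the fluorophenyl group. So C2 and C9 are the two ends of one chain, and a bond between them closes a ring. The drawn product has a five-membered ring of three carbons and two nitrogens. Its formal charges are gone, and C2 still carries its two hydrogens while C4 keeps the methoxy group and C9 the fluorophenyl group.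

The step drawn here, read from left to right, is a 1,5-electrocyclisation of an N-vinyl nitrile imine.

You now need two conventions for the numbers. The setting, unless another is named: electronic energy, B3LYP-D3(BJ)/def2-SVP, the gas phase, with a barrier measured from the minimum at the reactant end of the path. By bond order is meant the Wiberg bond order in the IAO basis.

Take the path from the reactant end, and keep your eye on C9-C2. 24% into the stretch of the path in which the bonds change, the electronic energy at B3LYP-D3(BJ)/def2-SVP in the gas phase stands at 12.5 kcal/mol above the minimum at the reactant end of the path; C9-C2 is 2.55 Å long (bond order 0.24).

Where does the transition state lie? The transition state comes at 30% of the stretch of the path in which the bonds change.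

How high is that saddle point? The calculation finds a barrier of 12.7 kcal/mol above the minimum at the reactant end of the path, in electronic energy at B3LYP-D3(BJ)/def2-SVP in the gas phase. Right beside it stands a barrier of 10.0 kcal/mol above the minimum at the reactant end of the path, in electronic energy at ωB97M-V/def2-TZVP//B3LYP-D3(BJ)/def2-SVP in the gas phase.

How far has the forming bond come at the transition state? At the transition state the forming bond stands at 24% of its change in bond order; under 40% counts as early and over 60% as late, so it is early; the per cent of the stretch measures something else, the place on the way. Along the path the bonds change in one stage.

At what point of the stretch is C9-C2 half changed? C9-C2 is half changed at 50% of the stretch of the path in which the bonds change.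

Now look at C9-C2 once more. 96% into the stretch of the path in which the bonds change, the electronic energy at B3LYP-D3(BJ)/def2-SVP in the gas phase stands at 26.2 kcal/mol below the minimum at the reactant end of the path; C9-C2 is 1.69 Å long (bond order 0.94). From the point at 96% of that stretch the energy has 20.2 kcal/mol yet to fall to the minimum at the product end of the path. The calculation gives a -46.4 kcal/mol reaction energy between the minima at the two ends of the path, in electronic energy at B3LYP-D3(BJ)/def2-SVP in the gas phase. On the same geometries the more reliable ωB97M-V/def2-TZVP gives this step a reaction energy of -57.5 kcal/mol.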